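`COc1cccc([C:8](=[O:10])[CH:5]=[C:6]=[O:9])c1.FC(F)(F)[CH:4]=[O:3]>>COc1cccc([C:8]2=[CH:5][C:6](=[O:9])[O:3][C@H:4](C(F)(F)F)[O:10]2)c1`

`COc1cccc([C:8](=[O:10])[CH:5]=[C:6]=[O:9])c1.C[CH:4]=[O:3]>>COc1cccc([C:8]2=[CH:5][C:6](=[O:9])[O:3][C@H:4](C)[O:10]2)c1`

The two reactions shown share their class: either one, taken from left to right as drawn, is a [4+2] cycloaddition of an alpha-oxoketene with a carbonyl compound to a 1,3-dioxin-4-one.

One group separates the two structures: the trifluoromethyl member carries a trifluoromethyl group on C4, and the methyl member carries a methyl group there. Everything else in the drawings is shared. Two molecules stand on the left-hand side of each reaction. The first is the alpha-oxoketene, with its ketone carbon C8 double-bonded to O10, and with C8 joined to C5, which is double-bonded to C6, which in turn bears O9. The second is the aldehyde, with C4 double-bonded to O3. One molecule stands on the right-hand side. Its ring is six-membered. Going round that ring, the atoms are O10, C8, C5, C6, O3 and C4, and C4 closes back onto O10.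

Two bonds on the right-hand side are absent from the left-hand side. O10-C4 forms, and C6-O3 forms. No connection between two atoms is lost as drawn; what goes is three double bonds. O10-C8 drops to a single bond. C5-C6 drops to a single bond. C4-O3 drops to a single bond. C8-C5 rises to a double bond.

The changed group stands directly on C4, one of the atoms whose bonds change. On the left-hand side C4 is the aldehyde carbon; on the right-hand side it is the ring carbon between O3 and O10, with the group and one hydrogen attached.

Both reaction energies are defined alike: the difference between the separate, relaxed molecules of the two sides, with the left-hand side subtracted; two reaction energies within 1.0 kcal/mol of each other are too close to call; otherwise the more negative one is named as the lower; the four reaction energies are electronic energies, computed at B3LYP-D3(BJ)/def2-SVP; in the solvent model no structure is relaxed again: reactants and products stand as optimised in the gas phase.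

In the gas phase, -36.4 kcal/mol is computed as the reaction energy of the trifluoromethyl member, -34.1 kcal/mol as that of the methyl member: the trifluoromethyl member is lower in reaction energy by 2.3 kcal/mol.

For the reaction energy in a conductor-like polarizable continuum model of toluene the calculation returns -35.7 kcal/mol for the trifluoromethyl member and -33.3 kcal/mol for the methyl member, so that the trifluoromethyl member lies 2.4 kcal/mol lower.

Run the methyl member's reaction forwards and the trifluoromethyl member's backwards, on paper: the energy of that exchange is the methyl member's reaction energy less the trifluoromethyl member's.

On going from the gas phase to the conductor-like model of toluene the reaction energy of the trifluoromethyl member shifts by +0.7 kcal/mol, the one of the methyl member by +0.8 kcal/mol; the difference between the two changes by 0.1 kcal/mol, from +2.3 kcal/mol to +2.4 kcal/mol.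

For this class the count runs over 824 pairs, which draw on 468 reactions: 0.3 kcal/mol is the median size of a difference's change, 0.9 kcal/mol that of a reaction energy's shift; in eight pairs out of ten the change is 0.6 kcal/mol or less; of 551 pairs with a lower member in the gas phase, that member is still the lower in the conductor-like model of toluene in 524, the other one in none, and the call is too close in 27; this pair was itself counted.

On a further pair from this class, take the difference in the conductor-like model of toluene to be its value in the gas phase: within 0.6 kcal/mol of that value eight times out of ten; the ranking is kept in 524 of 551 ranked pairs; one reaction energy alone shifts by 0.9 kcal/mol in the median, at least double the 0.3 kcal/mol of a difference; the 0.6 kcal/mol reflects how the differences scatter, not how accurate the continuum model is.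

This pair's own difference changes by 0.1 kcal/mol between the two settings, within the rule's 0.6 kcal/mol; the trifluoromethyl member stays the lower member, in the gas phase and in the conductor-like model of toluene.

How often such an estimate holds was counted on some computed cases of the class; for further cases it may hold less often.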